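`COC(=O)c1ccc([C@H:4]([CH3:3])[O:6][C:2](C)=[O:7])cc1>>COC(=O)c1ccc([CH:4]=[CH2:3])cc1.C[C:2](=[O:6])[OH:7]`

`C[C:2](=[O:7])[O:6][C@@H:4](c1ccoc1)[CH3:3]>>C[C:2]([OH:7])=[O:6].c1cc([CH:4]=[CH2:3])co1`

Each of the two reactions drawn here, read from left to right, is an ester pyrolysis (syn elimination of an acid from a carboxylic or carbonic ester).

The 4-(methoxycarbonyl)phenyl member and the 3-furyl member share the same working part: the acetate ester of a secondary alcohol. The ester oxygen O6 sits on C4, a carbon that also holds one hydrogen, a methyl group and a ring. C3 is the carbon of that methyl group and H3 is one of its hydrogens. C2 is the acetyl carbonyl carbon and O7 is its carbonyl oxygen.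

The bond changes are the same in both reactions. H3-O7 forms, H3-C3 breaks and C4-O6 breaks. C3-C4 rises to a double bond, O6-C2 rises to a double bond, and C2-O7 drops to a single bond. At the transition state the reacting atoms C3, H3, O7, C2, O6 and C4 form a ring of six atoms.

The one thing changed is the group on C4, and C4 loses a bond to oxygen and gains a double bond to C3. The changed group therefore sits directly on a reacting atom. In the 4-(methoxycarbonyl)phenyl member it is a benzene ring with a methyl ester opposite C4. In the 3-furyl member it is a furan, a five-membered ring with one oxygen, joined to C4 through a ring carbon that is not bonded to that oxygen.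

Each reaction gives acetic acid, with the former H3 on O7. The other product is the matching ring compound, now carrying a vinyl group made of C3 and C4.

No lower barrier is named where the two lie within 1.0 kcal/mol; all barriers here are electronic energies from one level, B3LYP-D3(BJ)/def2-SVP; the two barriers have the same kind of zero: the reactant at its lowest located minimum; both media use one set of geometries, optimised in the gas phase.

The 4-(methoxycarbonyl)phenyl member's barrier stands at 43.9 kcal/mol and the 3-furyl member's at 42.4 kcal/mol in the gas phase; the gap is 1.5 kcal/mol, and the lower barrier is the 3-furyl member's.

For the 4-(methoxycarbonyl)phenyl member the barrier in a conductor-like polarizable continuum model of toluene is 43.5 kcal/mol, for the 3-furyl member it is 41.0 kcal/mol: the two lie 2.5 kcal/mol apart, and the 3-furyl member has the lower barrier.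

Between the gas phase and the conductor-like model of toluene the two barriers move by -0.4 kcal/mol (the 4-(methoxycarbonyl)phenyl member) and -1.4 kcal/mol (the 3-furyl member); with its sign, as the 3-furyl member's barrier less the 4-(methoxycarbonyl)phenyl member's, the gap reads -1.5 kcal/mol and then -2.5 kcal/mol: a move of 1.0 kcal/mol.

Across 195 counted pairs of 216 reactions in this class, 0.4 kcal/mol is the median size of a barrier's move and 0.4 kcal/mol that of a gap's; eight of ten gaps move by 0.8 kcal/mol or less; where the gap is called in the gas phase, in 136 pairs, the order holds in the conductor-like model of toluene in 130, turns in none and is too close to call in 6; the count takes in this pair too.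

For a further pair of this class, the estimate of the gap in the conductor-like model of toluene is the gap in the gas phase, to within 0.8 kcal/mol in eight cases of ten; a barrier's own median move, 0.4 kcal/mol, does not exceed a gap's 0.4 kcal/mol; none of these numbers says how accurate the continuum model is.

This pair's gap moves by 1.0 kcal/mol, beyond the allowance of 0.8 kcal/mol; the pair's order holds: the 3-furyl member has the lower barrier in the gas phase and in the conductor-like model of toluene.

How often such an estimate holds was counted on some computed cases of the class; for further cases it may hold less often.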